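I start at the reactant end of the path and read the structures. The step as drawn: `C[CH2:8]/[CH:11]=[CH:5]\[CH:4]=[CH:3]/[C:6](c1ccccc1)=[CH2:10]>>C/[CH:8]=[CH:11]/[CH:5]=[CH:4]\[CH:3]=[C:6](\c1ccccc1)[CH3:10]`

The step drawn here, read from left to right, is a [1,7]-sigmatropic hydrogen shift.

Now the atoms, one by one. In the reactant, C8 carries a methyl group, one plain hydrogen, H8 and C11. From C8 the chain runs through C11, C5, C4 and C3 to C6. C6 carries the phenyl ring and the methylene end C10. Three carbon-carbon double bonds stand in that chain: C11-C5, C4-C3 and C6-C10. I count the chain from the atom H8 leaves to the atom H8 reaches: C8, C11, C5, C4, C3, C6, C10. That makes seven carbons.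

Now the product side. The former H8 sits on C10 there, and C10 is a methyl carbon on C6. C8 keeps its methyl group and has one hydrogen left. So H8-C8 breaks and H8-C10 forms. The drawn double bonds move along the chain too. C8-C11, C5-C4 and C3-C6 rise to a double bond. C11-C5, C4-C3 and C6-C10 drop to a single bond. The phenyl ring stays as drawn, and so does the methyl group on C8.

That settles what must change. I want two things from the calculation: the place of the transition state and the height of the barrier.

I fix my conventions now. Barriers are counted from the minimum at the reactant end of the path; unless something else is named they are given in electronic energy, in the gas phase, at B3LYP-D3(BJ)/def2-SVP. Charges are IAO charges and bond orders are Wiberg bond orders in the IAO basis.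

I fix on H8 and its distances to C8 and C10. In the calculation, 3% into the stretch of the path in which the bonds change, the electronic energy at B3LYP-D3(BJ)/def2-SVP in the gas phase stands at 3.3 kcal/mol above the minimum at the reactant end of the path; H8-C10 is 2.01 Å long (bond order 0.05), H8-C8 is 1.11 Å long (0.87).

Where does the transition state lie? The transition state comes at 62% of the stretch of the path in which the bonds change. Judged by how far the bond changes have come, the transition state is central. Along the path the bonds change in one stage.

How high is the barrier? The climb comes out as a 13.8 kcal/mol barrier in electronic energy above the minimum at the reactant end of the path at B3LYP-D3(BJ)/def2-SVP in the gas phase. Beside it stands a 22.2 kcal/mol barrier in electronic energy above the minimum at the reactant end of the path at ωB97M-V/def2-TZVP//B3LYP-D3(BJ)/def2-SVP in the gas phase.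

At the transition state I return to H8 and its two carbons, C8 and C10. 62% into the stretch of the path in which the bonds change, the electronic energy at B3LYP-D3(BJ)/def2-SVP in the gas phase stands at 13.8 kcal/mol above the minimum at the reactant end of the path; H8-C10 is 1.38 Å long (bond order 0.44), H8-C8 is 1.35 Å long (0.47).

At 62% of that stretch the path is not yet at its end: the energy there lies 17.3 kcal/mol above the minimum at the product end of the path. The calculation gives a reaction energy in electronic energy between the minima at the two ends of the path at B3LYP-D3(BJ)/def2-SVP in the gas phase that comes to -3.5 kcal/mol.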